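`C[C:1]#[N+:6][C-:5](F)[CH:4]=[CH2:3]>>C[C:1]1=[N:6][C:5](F)=[CH:4][CH2:3]1`

`C[C-:5]([CH:4]=[CH2:3])[N+:6]#[C:1]C>>C[C:5]1=[CH:4][CH2:3][C:1](C)=[N:6]1`

The pair shown is made of two reactions of a single class: from left to right as drawn, a 1,5-electrocyclisation of a C-vinyl nitrile ylide each time.

The fluoro member and the methyl member start from the same open chain: C1 carries a methyl group and has a triple bond to N6, N6 is joined to C5, and C5 carries a vinyl unit made of C4 and C3. On each left-hand side, N6 bears a formal plus charge and C5 a formal minus charge. Each right-hand side is a neutral five-membered ring with one nitrogen in it. The new bond is C1-C3. C5-C4 rises to a double bond, and C4-C3 drops to a single bond. The triple bond between carbon and nitrogen is a double bond on the right-hand side. The one changed group is a fluorine atom in the fluoro member and a methyl group in the methyl member. On both sides it stands on C5, an atom whose bonds change, with one atom between it and each end of C1-C3.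

The level B3LYP-D3(BJ)/def2-SVP and the gas phase are common to the four reaction energies; two reaction energies within 1.0 kcal/mol of each other are too close to call; otherwise the more negative one is named as the lower; a reaction energy is, for both members, the difference between the reactant and the product, each at its lowest located minimum, left-hand side subtracted from right-hand side; the four numbers rest on the structures optimised at B3LYP-D3(BJ)/def2-SVP, on which the harmonic frequencies are computed at the same level; the conditions behind a free energy are an ideal gas at 1 atm for each molecule, and 298.15 K.

The reaction energies in electronic energy are -45.0 kcal/mol (the fluoro member) and -42.4 kcal/mol (the methyl member), so that the fluoro member lies 2.6 kcal/mol lower.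

In free energy, -41.4 kcal/mol is computed as the reaction energy of the fluoro member, -39.1 kcal/mol as that of the methyl member: the fluoro member is lower in reaction energy by 2.3 kcal/mol.

Run the methyl member's reaction forwards and the fluoro member's backwards, on paper: the energy of that exchange is the methyl member's reaction energy less the fluoro member's.

On going from electronic energy to free energy the reaction energy of the fluoro member shifts by +3.6 kcal/mol, the one of the methyl member by +3.3 kcal/mol; the difference reads +2.6 kcal/mol in electronic energy and +2.3 kcal/mol in free energy and so changes by 0.3 kcal/mol.

For 112 pairs from 98 reactions of the class, the median shift of a reaction energy is 3.9 kcal/mol in size, the median change of a difference 0.6 kcal/mol; eight in ten differences change by 1.1 kcal/mol or less; of 81 pairs with a lower member in electronic energy, that member is still the lower in free energy in 78, the other one in none, and the call is too close in 3; this pair is part of that count.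

In the case of one more pair from this class, estimate the difference in free energy by the one in electronic energy; eight times out of ten the two lie within 1.1 kcal/mol; in 78 of the 81 ranked pairs the lower member stays the same; for a single reaction energy the median shift is 3.9 kcal/mol, two times the difference's 0.6 kcal/mol or more; the accuracy of the harmonic treatment is not what these counts test.

Held against that rule, this pair's difference changes by 0.3 kcal/mol, within the rule's 1.1 kcal/mol; the ranking is the same both times: the fluoro member lies lower in electronic energy and in free energy.

How often such an estimate holds was counted on some computed cases of the class; for further cases it may hold less often.

With the geometries unchanged, a better level, ωB97M-V/def2-TZVP, gives electronic reaction energies of -53.9 kcal/mol for the fluoro member and -52.0 kcal/mol for the methyl member.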